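The case can be read atom by atom. In `[CH2:5]=[NH+:6][CH2-:4]` the three-atom dipole has nothing but hydrogens on its carbon ends, C4 and C5, with N6 between them; N6 bears a formal positive charge and C4 a formal negative one. In `CC(C)/[CH:1]=[CH:7]/C` the alkene has an isopropyl group on C1 and a methyl group on C7, trans across the double bond. Each alkene carbon thus has one alkyl group, and the two groups differ.

The reaction as drawn is `[CH2:5]=[NH+:6][CH2-:4].CC(C)/[CH:1]=[CH:7]/C>>CC(C)[C@@H:1]1[CH2:4][NH:6][CH2:5][C@H:7]1C`. Two new bonds form: C5-C7 joins a dipole end to the carbon with the methyl group, and C4-C1 joins the other end to the carbon with the isopropyl group. C5-N6 drops to a single bond, as does C7-C1. A ring of five atoms closes, with the nitrogen in it, and the formal charges are gone from the drawn product.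

The fork lies in the naming, given that both paths make the same bonds. Path 1 leads to `CC(C)[C@H:1]1[CH2:4][NH:6][CH2:5][C@@H:7]1C` and path 2 to `CC(C)[C@@H:1]1[CH2:4][NH:6][CH2:5][C@H:7]1C`, drawn with opposite configuration at both C1 and C7. These are mirror images, and the hand drawn is arbitrary, since each path gives both enantiomers. At each transition state the reacting atoms form a ring of five atoms, endo on path 1 and exo on path 2, with methyl as the reference group for the name. This leaves three open questions. How far along the way does each saddle point stand? How high is each barrier? Does either new bond come further than its partner on either path?

Progress along the paths needs a measure, and the bond orders are of Wiberg's kind, in the IAO basis, at B3LYP-D3(BJ)/def2-SVP. By that measure, the transition state is early in both paths.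

Energies enter at this point. What follows is electronic energy at ωB97M-V/def2-TZVP on geometries from B3LYP-D3(BJ)/def2-SVP in the gas phase, with each barrier counted from the separated molecules, wherever nothing else is named. For the two barriers, the barrier in electronic energy above the separated molecules at ωB97M-V/def2-TZVP//B3LYP-D3(BJ)/def2-SVP in the gas phase on path 1, 3.1 kcal/mol, and that on path 2, 3.2 kcal/mol, are about the same. Put as a gap, the barrier in electronic energy above the separated molecules at ωB97M-V/def2-TZVP//B3LYP-D3(BJ)/def2-SVP in the gas phase of path 2 and that of path 1 lie 0.1 kcal/mol apart, which counts as about the same. On the verdict between the two routes, path 1 and path 2 lie too close to name a winner.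

The saddle points themselves remain to be compared, one bond pair at a time. Path 1 is the endo route, and C5-C7 and C4-C1 are about equally far along at the transition state of path 1. For the exo route, at the transition state of path 2, C4-C1 and C5-C7 are about equally far along. Set side by side, the two paths are about the same in the mean share of their change in bond order that the two forming bonds have made, the share of its change in bond order that C5-C7 has made, the share of its change in bond order that C4-C1 has made and the synchronicity, all at the transition state.

The product side can be read in the same manner, and the reaction energy in electronic energy between the separate, relaxed molecules of the two sides at ωB97M-V/def2-TZVP//B3LYP-D3(BJ)/def2-SVP in the gas phase on path 1, -72.1 kcal/mol, and that on path 2, -72.1 kcal/mol, are about the same. One comparison remains, on the method that supplied the geometries: the barrier in electronic energy above the separated molecules at B3LYP-D3(BJ)/def2-SVP in the gas phase on path 1, 0.9 kcal/mol, and that on path 2, 0.8 kcal/mol, are about the same.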